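Both members share one frame, drawn for the 3-fluorophenyl member as `[CH2:7]=[C:5](OC)[O:6][CH2:2][C:8]#[C:9]c1cccc(F)c1`. C5 carries a methoxy group, the oxygen O6 and, through a double bond, the methylene end C7. O6 is bound to the methylene carbon C2, C2 to C8, and C8 to C9 through a triple bond; C9 carries the aryl ring. The labelled reaction is `CO[C:5](=[CH2:7])[O:6][CH2:2][C:8]#[C:9]c1cccc(F)c1>>CO[C:5]([CH2:7][C:9](c1cccc(F)c1)=[C:8]=[CH2:2])=[O:6]`. C7-C9 forms and O6-C2 breaks. C5-O6 rises to a double bond, C7-C5 drops to a single bond, C8-C9 drops to a double bond, and C2-C8 rises to a double bond. The product `[CH2:2]=[C:8]=[C:9]([CH2:7][C:5](=[O:6])OC)c1cccc(F)c1` has an ester group at C5 and an allene running through C2, C8 and C9. At the transition state the reacting atoms form a ring of six atoms.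

The one change lies on the aryl ring: the 3-fluorophenyl member has fluorine at the meta position, and the 3-cyanophenyl member has a cyano group there. This group stands on no atom that gains or loses a bond, and next to none.

The forecaster reasoned that a meta group should act through the ring by induction alone. The forecaster expected both groups to make C9 somewhat more electrophilic. The forecaster thought that cyano would withdraw more strongly than fluorine, and it expected a marginally lower barrier for the cyano member. It reasoned that charge development would be modest in a cyclic transition state, and it concluded that the two barriers should come out about the same.

What follows is electronic energy at ωB97M-V/def2-TZVP on geometries from B3LYP-D3(BJ)/def2-SVP in the gas phase, with each barrier counted from the reactant at its lowest located minimum, wherever nothing else is named. The blind forecast that the two barriers would come out about the same does not hold: the barrier in electronic energy above the reactant at its lowest located minimum at ωB97M-V/def2-TZVP//B3LYP-D3(BJ)/def2-SVP in the gas phase for the 3-cyanophenyl member, 25.2 kcal/mol, is lower than that for the 3-fluorophenyl member, 27.0 kcal/mol. On the size of the difference, the blind forecast of 0.6 kcal/mol for the gap between the two barriers in electronic energy above the reactant at its lowest located minimum at ωB97M-V/def2-TZVP//B3LYP-D3(BJ)/def2-SVP in the gas phase came out 1.2 kcal/mol too small. In the calculation, the barrier in electronic energy above the reactant at its lowest located minimum at ωB97M-V/def2-TZVP//B3LYP-D3(BJ)/def2-SVP in the gas phase of the 3-fluorophenyl member lies 1.8 kcal/mol above that of the 3-cyanophenyl member.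

The ring stands on C9. The bonds to ask about next are C7-C9 and then O6-C2. Bond orders are Wiberg bond orders in the IAO basis, at B3LYP-D3(BJ)/def2-SVP. How far has each of these bonds come at the two transition states? The two members are about the same in the mean share of their change in bond order that the two forming and breaking bonds have made, the share of its change in bond order that C7-C9 has made and the share of its change in bond order that O6-C2 has made, all at the transition state. As for the place on the path, the transition state is early in both members. How evenly do the bonds change in each member? The calculation reports a synchronicity of 0.82 at the transition state of the 3-fluorophenyl member and a synchronicity of 0.87 at the transition state of the 3-cyanophenyl member.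

The cyano member ends at `C=C=C(CC(=O)OC)c1cccc(C#N)c1`. The reaction energy in electronic energy between the reactant and the product, each at its lowest located minimum at ωB97M-V/def2-TZVP//B3LYP-D3(BJ)/def2-SVP in the gas phase for the 3-cyanophenyl member, -40.3 kcal/mol, is lower than that for the 3-fluorophenyl member, -38.2 kcal/mol. The method that supplied the geometries gives a barrier for each member as well. The barrier in electronic energy above the reactant at its lowest located minimum at B3LYP-D3(BJ)/def2-SVP in the gas phase for the 3-cyanophenyl member, 20.6 kcal/mol, is lower than that for the 3-fluorophenyl member, 22.5 kcal/mol.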